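The formyl member: `O=C[C:2]([CH:4]=[CH2:9])=[CH2:6].c1ccc([CH:7]=[S:1])cc1>>O=C[C:2]1=[CH:4][CH2:9][C@@H:7](c2ccccc2)[S:1][CH2:6]1`. The methyl member: `C[C:2]([CH:4]=[CH2:9])=[CH2:6].c1ccc([CH:7]=[S:1])cc1>>C[C:2]1=[CH:4][CH2:9][C@H:7](c2ccccc2)[S:1][CH2:6]1`. As drawn, from left to right, either reaction is a hetero-Diels-Alder reaction of a diene with a thiocarbonyl compound.

Same in both: the partner is thiobenzaldehyde, with a phenyl group on C7 and a double bond C7-S1, and the diene is a butadiene chain running C6, C2, C4, C9, with double bonds C2-C6 and C4-C9. Two bonds form, C9-C7 and C6-S1, so the two ends of the chain get tied to the two atoms of the thiocarbonyl unit. No bond breaks outright. The drawn bonds between the reacting atoms get reshuffled: C9-C4 drops to a single bond, C2-C6 drops to a single bond, C7-S1 drops to a single bond, and C4-C2 rises to a double bond. The one thing that differs is the group on C2: a formyl group in the formyl member, a methyl group in the methyl member. C2 takes on no new partner itself; it is bonded directly to C6, which picks up S1. Each product is a dihydrothiopyran, a six-membered ring of S1, C6, C2, C4, C9 and C7, with phenyl on C7 and the varied group on the ring's alkene carbon C2.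

At 1.0 kcal/mol or less a gap counts as too close to call; a barrier means, for both members, the height above the separated molecules; one set of geometries, from B3LYP-D3(BJ)/def2-SVP, serves both levels; the kind of energy and the medium stay the same throughout: electronic energy, in the gas phase. At M06-2X/def2-TZVP, the formyl member has a barrier of 5.9 kcal/mol and the methyl member one of 9.6 kcal/mol, a gap of 3.7 kcal/mol with the formyl member as the lower. The formyl member comes to a barrier of 6.9 kcal/mol at ωB97M-V/def2-TZVP, the methyl member to one of 10.2 kcal/mol: the formyl member has the lower barrier, by 3.3 kcal/mol. The formyl member's barrier moves by +1.0 kcal/mol from M06-2X/def2-TZVP to ωB97M-V/def2-TZVP, the methyl member's by +0.6 kcal/mol; taken as the methyl member's barrier less the formyl member's, the gap is +3.7 kcal/mol at M06-2X/def2-TZVP and +3.3 kcal/mol at ωB97M-V/def2-TZVP, a move of 0.4 kcal/mol. Taking the counted pairs of the class together, 99 pairs of 135 reactions, the median size of a barrier's move is 0.7 kcal/mol, that of a gap's move 0.2 kcal/mol; 0.3 kcal/mol or less is the move of eight gaps in ten; of the 68 pairs with a called gap at M06-2X/def2-TZVP the order is the same at ωB97M-V/def2-TZVP for 63, the other way round for none and too close to call for 5; this pair is one of those counted. With a further pair of the class in view, the gap at M06-2X/def2-TZVP stands for the gap at ωB97M-V/def2-TZVP, give or take 0.3 kcal/mol in eight cases of ten; a single barrier is another matter: its median move, 0.7 kcal/mol, is at least twice the gap's, 0.2 kcal/mol; none of these numbers says how accurate either level is. This pair's gap moves by 0.4 kcal/mol, beyond the allowance of 0.3 kcal/mol; the order of the two holds, with the formyl member the lower at M06-2X/def2-TZVP as at ωB97M-V/def2-TZVP.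

How often such an estimate holds was counted on some computed cases of the class; for further cases it may hold less often.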